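`COC(=O)[CH:2]=[N+:8]=[N-:9].C1[CH:4]=[CH:1]1`

Two bonds have to be made: C2-C4 forms and N9-C1 forms. No bond is broken outright. The partners are `COC(=O)[CH:2]=[N+:8]=[N-:9]` and `C1[CH:4]=[CH:1]1`, and the result is `COC(=O)[C@@H:2]1[N:8]=[N:9][C@@H:1]2C[C@H:4]12`.

What do the drawings say about these atoms? C2 is the carbon of the diazo compound that carries the ester group and one hydrogen. It is joined to N8, which bears the formal positive charge, and N8 is joined to N9, the terminal nitrogen with the formal negative charge. C4 and C1 are the two doubly bonded carbons of the three-membered ring; the third ring atom is a methylene group.

What becomes of the bonds that stay? C2-N8 drops to a single bond, and C4-C1 drops to a single bond as well. In the product the double bond of the new ring stands between the two nitrogens, and both formal charges are gone. C2, N8, N9, C1 and C4 make up a five-membered ring, which shares the edge between C1 and C4 with the old three-membered ring.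

At the saddle point the reacting atoms form a ring of five atoms, and the ester carbonyl group is s-trans to the reacting C2-N8 double bond.

Several things are open. How high is the barrier? Where on the path does the transition state lie? How do the two new bonds stand at the points along the way, and does the path show one stage or several?

Two conventions are needed for what comes. On the energies, energies are given in electronic energy at B3LYP-D3(BJ)/def2-SVP in the gas phase, unless something else is named, and a barrier is counted from the complex of the two partners. On the bonds, the bond orders are of Wiberg's kind, in the IAO basis.

Start at the reactant end, and look at the two gaps that have to close, from C2 to C4 and from N9 to C1. The calculation finds that at 1% of the stretch of the path in which the bonds change the electronic energy at B3LYP-D3(BJ)/def2-SVP in the gas phase is 6.3 kcal/mol above the complex of the two partners, with C2-C4 at 2.65 Å (bond order 0.06), N9-C1 at 2.63 Å (0.05).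

Where does the top of the path stand? In the calculation, the transition state lies at 31% of the stretch of the path in which the bonds change. Judged by how far the bond changes have come, the transition state is early.

What do the two gaps look like at that place? There, at 31% of the stretch of the path in which the bonds change the electronic energy at B3LYP-D3(BJ)/def2-SVP in the gas phase is 13.4 kcal/mol above the complex of the two partners, with C2-C4 at 2.28 Å (bond order 0.29), N9-C1 at 2.32 Å (0.26).

How high is the barrier, then? The path itself has a barrier in electronic energy above the complex of the two partners at B3LYP-D3(BJ)/def2-SVP in the gas phase that comes to 13.4 kcal/mol. On the same geometries, the second method yields a barrier in electronic energy above the complex of the two partners at ωB97M-V/def2-TZVP//B3LYP-D3(BJ)/def2-SVP in the gas phase that comes to 16.1 kcal/mol.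

How do the two new bonds move along the stretch? For the carbon-carbon bond, C2-C4 reaches half of its change at 45% of the stretch of the path in which the bonds change. For the nitrogen-carbon bond, N9-C1 reaches half of its change at 50% of that stretch.

Is there any pause on the way? Along the path the bonds change in one stage.

The last place to look is on the product side, where the five-membered ring is closing and the same two distances can be read again. Computed for that place, at 76% of the stretch of the path in which the bonds change the electronic energy at B3LYP-D3(BJ)/def2-SVP in the gas phase is 19.8 kcal/mol below the complex of the two partners, with C2-C4 at 1.71 Å (bond order 0.88), N9-C1 at 1.89 Å (0.76).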